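Methyl member: `C[N+:5]([B-:3](F)(F)[CH2:7][CH:6]=[CH2:1])=[C:8](C)C>>C[N:5]([B:3](F)F)[C:8](C)(C)[CH2:1][CH:6]=[CH2:7]`. Cyanomethyl member: `C[C:8](C)=[N+:5](CC#N)[B-:3](F)(F)[CH2:7][CH:6]=[CH2:1]>>C[C:8](C)([CH2:1][CH:6]=[CH2:7])[N:5](CC#N)[B:3](F)F`.

One class holds both reactions shown: taken from left to right as drawn, either one is a transfer of the allyl group from boron to the imine carbon within the adduct of an allylborane with an imine, over a ring of six, giving an aminoborane.

Same in both: each left-hand side is one molecule in which B3 carries two fluorines and the allyl chain through C7, and N5 is joined to B3 and doubly bonded to C8, which carries two methyl groups. In that chain C6-C7 is drawn single and C1-C6 double. The left-hand sides have formal charges, minus on B3 and plus on N5. Each right-hand side is one neutral aminoborane with no formal charges, and B3 has three neighbours there: N5 and the two fluorines.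

For both reactions, the new bond on the right is C1-C8, and C7-B3 is lost. C1-C6 drops to a single bond, C6-C7 rises to a double bond, and N5-C8 drops to a single bond. C7 is now the terminal alkene carbon.

The one group that is changed is the substituent on N5: methyl in the methyl member, cyanomethyl in the cyanomethyl member. It sits on N5 on both sides of each reaction, so on an atom whose bonds change. In the cyanomethyl member its methylene carbon is the atom bound to N5, and the cyano group is attached to that methylene carbon, one atom away from N5.

What is compared throughout is the electronic reaction energy in the gas phase; reaction energies are ranked with their signs, the more negative being the lower, and not ranked at 1.0 kcal/mol or less apart; right-hand side less left-hand side, taken between the reactant and the product, each at its lowest located minimum: that is either member's reaction energy; reactants and products keep the structures optimised at B3LYP-D3(BJ)/def2-SVP, at whichever level their energy is computed.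

The reaction energies at M06-2X/def2-TZVP are -15.2 kcal/mol (the methyl member) and -18.8 kcal/mol (the cyanomethyl member); the difference comes to 3.6 kcal/mol, and the lower value belongs to the cyanomethyl member.

At ωB97M-V/def2-TZVP, -14.6 kcal/mol is computed as the reaction energy of the methyl member, -18.0 kcal/mol as that of the cyanomethyl member: the cyanomethyl member is lower in reaction energy by 3.4 kcal/mol.

Subtracting the methyl member's reaction energy from the cyanomethyl member's gives the energy of a formal exchange: the cyanomethyl member's reaction forwards, the methyl member's backwards.

The methyl member's reaction energy shifts by +0.6 kcal/mol between M06-2X/def2-TZVP and ωB97M-V/def2-TZVP; the cyanomethyl member's shifts by +0.8 kcal/mol; the difference between the two changes by 0.2 kcal/mol, from -3.6 kcal/mol to -3.4 kcal/mol.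

The count for this class covers 182 pairs built from 134 reactions: 0.2 kcal/mol is the median size of a difference's change, 0.3 kcal/mol that of a reaction energy's shift; in eight pairs out of ten the change is 0.3 kcal/mol or less; ranking is possible at M06-2X/def2-TZVP for 128 pairs: at ωB97M-V/def2-TZVP the ranking comes out the same in 113, opposite in none, too close to call in 15; the pairs counted for the class include this pair.

If a further pair from the class is to be judged, carry the difference at M06-2X/def2-TZVP over unchanged; eight times out of ten the difference at ωB97M-V/def2-TZVP lies within 0.3 kcal/mol of that; in 113 of the 128 ranked pairs the lower member stays the same; one reaction energy alone shifts by 0.3 kcal/mol in the median, more than the 0.2 kcal/mol of a difference but short of double; the accuracy of either level is not what these counts test.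

This pair: a change of 0.2 kcal/mol in the difference, within the 0.3 kcal/mol that covers eight pairs in ten; the cyanomethyl member stays the lower member, at M06-2X/def2-TZVP and at ωB97M-V/def2-TZVP.

How often such an estimate holds was counted on some computed cases of the class; for further cases it may hold less often.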